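`O=C[NH:9][CH2:1][CH3:5]`

A formyl group and a hydrogen sit on N9, and N9 is joined to an ethyl group whose methylene carbon C1 carries H1 and a second hydrogen, while its methyl carbon C5 carries three hydrogens: `O=C[NH:9][CH2:1][CH3:5]>>O=C[NH+:9]=[CH-:1].[CH4:5]`. What changes in this step is this: a carbon-hydrogen bond forms, a carbon-carbon bond breaks, a carbon-hydrogen bond breaks and a carbon-nitrogen single bond becomes a double bond; the class of this step holds steps that start from one molecule, taken from two public data sets and computed anew, that share one pattern of such changes with it. The sorting looks at the changing bonds and at which of them share an atom, at nothing beyond in the molecule; the members hold up to 10 non-hydrogen atoms.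

Which molecules stand at the two ends of the step? The reactant `CCNC=O` is a single neutral formamide with the ethyl group on its nitrogen. Two molecules stand on the product side: the fragment `[CH-]=[NH+]C=O` and methane, `C`.

Which bonds change between the named atoms? The C1-H1 bond breaks, and the C5-C1 bond breaks. H1 ends up on the methyl carbon, where the C5-H1 bond forms and gives C5 its fourth hydrogen. The C1-N9 bond rises to a double bond.

What does the new fragment bear at its reacting atoms? C1 now bears one hydrogen and a formal negative charge, and N9 bears a formal positive charge.

What shape do the reacting atoms take at the saddle point? Three of the four named atoms form a ring there, and the other labelled atom lies outside it.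

On geometries from B3LYP-D3(BJ)/def2-SVP throughout: electronic energies in the gas phase, with barriers from the minimum at the reactant end of the path. Between M06-2X/def2-TZVP and ωB97M-V/def2-TZVP this step's barrier moves by -0.9 kcal/mol: from 91.8 kcal/mol to 90.9 kcal/mol. That move has a median of -0.3 kcal/mol in its class (94 steps computed alike) and runs from -1.1 kcal/mol to +1.1 kcal/mol in eight of ten: this step lies inside that span. In the median the class hardly moves, by -0.3 kcal/mol: what matters is the allowance; for a next step computed alike expect the barrier at ωB97M-V/def2-TZVP within 1.4 kcal/mol of its barrier at M06-2X/def2-TZVP plus the class's median: in the class itself that held for eight of ten or more of the steps. This step's own barriers, 91.8 kcal/mol at M06-2X/def2-TZVP and 90.9 kcal/mol at ωB97M-V/def2-TZVP, differ by 0.9 kcal/mol; the sum with the median, 91.5 kcal/mol, is 0.6 kcal/mol off, within the allowance. This step is itself among the 94 steps counted.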